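`CC[C:6]([CH2:1][CH2:4][CH:5]=[CH2:3])=[CH2:7]`

Look at the bonds that have to change. C3-C7 forms, and C4-C1 breaks. Around them the double bonds are redrawn: C5-C4 rises to a double bond and C1-C6 rises to a double bond, while C3-C5 drops to a single bond and C6-C7 drops to a single bond. Write it out with labels and you have `CC[C:6]([CH2:1][CH2:4][CH:5]=[CH2:3])=[CH2:7]>>CC[C:6](=[CH2:1])[CH2:7][CH2:3][CH:5]=[CH2:4]`.

What do you notice when you take the labels away? The reactant is `C=CCCC(=C)CC` and the product is `C=CCCC(=C)CC`, the same string. C6 carries the ethyl group on both sides; only the atoms around it have exchanged their roles.

What does the saddle point look like? In the optimised structure the reacting atoms, C1, C4, C5, C3, C7 and C6, form a ring of six atoms in a chair shape. That saddle point and the minima on both sides of it were optimised at B3LYP-D3(BJ)/def2-SVP, and every further level named below is a single point on those structures.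

Now the questions for you. How high is the barrier at the level of the optimisation? What does each of the other levels make of this same step? By how much does each one differ from the level of the optimisation, and in which direction?

You need a convention before any energy: barriers are counted from the reactant at its lowest located minimum; unless something else is named they are given in electronic energy, in the gas phase, at B3LYP-D3(BJ)/def2-SVP.

Take the levels by their names, starting with the optimisation's own. In the calculation, the barrier in electronic energy above the reactant at its lowest located minimum in the gas phase, always with the saddle point and the minima on both sides as optimised at B3LYP-D3(BJ)/def2-SVP, comes to 32.8 kcal/mol at B3LYP-D3(BJ)/def2-SVP, 32.7 kcal/mol at B3LYP-D3(BJ)/def2-TZVP, 33.2 kcal/mol at PBE0-D3(BJ)/def2-TZVP and 38.1 kcal/mol at ωB97M-V/def2-TZVP.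

Next, the reaction energy of a step that returns the same molecule. At the optimisation's own level the result is a reaction energy of 0.0 kcal/mol in electronic energy between the separate, relaxed molecules of the two sides at B3LYP-D3(BJ)/def2-SVP in the gas phase.

Now the shifts, in the same order of levels. In electronic energy in the gas phase, the change from B3LYP-D3(BJ)/def2-SVP to B3LYP-D3(BJ)/def2-TZVP//B3LYP-D3(BJ)/def2-SVP moves the barrier, counted from the reactant at its lowest located minimum, by 0.1 kcal/mol, which counts as about the same. Then, in electronic energy in the gas phase, the change from B3LYP-D3(BJ)/def2-SVP to PBE0-D3(BJ)/def2-TZVP//B3LYP-D3(BJ)/def2-SVP moves the barrier, counted from the reactant at its lowest located minimum, by 0.4 kcal/mol, which counts as about the same. And finally, in electronic energy in the gas phase, the change from B3LYP-D3(BJ)/def2-SVP to ωB97M-V/def2-TZVP//B3LYP-D3(BJ)/def2-SVP raises the barrier, counted from the reactant at its lowest located minimum, by 5.3 kcal/mol.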